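In `COc1ccc([Se@@:3]([CH2:7][CH3:4])=[O:6])cc1>>[CH2:4]=[CH2:7].COc1ccc([Se:3][OH:6])cc1`, H4-O6 forms, and H4-C4 and C7-Se3 break. As drawn, from left to right, this step is a selenoxide syn elimination.

What are you looking at on the left? A single molecule, and nothing else is drawn beside it: no base, no acid, no second reagent. Its centre is Se3, drawn as a stereocentre, and three groups stand on it. You can read them off one by one: O6, drawn with a double bond to selenium; an ethyl group, joined through C7; and a six-membered benzene ring.

What does the ring carry? A methoxy group, on the carbon opposite the one bonded to selenium. None of the ring atoms has a label, and none of the ring bonds is among those that change.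

Now take the ethyl group. C7 is its methylene carbon, bonded to Se3 and to C4. C4 is its methyl carbon, and it bears three hydrogens, one of them H4.

Where are the reacting atoms, then? Read them as a chain: O6, Se3, C7, C4, H4. Each of these five atoms is bonded to the next one, and the new bond H4-O6 joins the two ends of that chain.

Is there a charge to keep track of? None is drawn, on either side.

What stands on the right? Two molecules. One is ethene: C4-C7 rises to a double bond, and C4 and C7 each bear two hydrogens. In the other, Se3 bears the methoxy-substituted ring and O6, Se3-O6 drops to a single bond, and O6 bears the former H4 as a hydroxy group.

B3LYP-D3(BJ)/def2-SVP for energies, geometries and harmonic frequencies alike, an ideal gas at 298.15 K and 1 atm; in this class one molecule passes through the saddle point, and barriers count from the reactant at its lowest located minimum. From electronic to Gibbs free energy a barrier adds three changes: zero-point energy, thermal enthalpy, and entropy times minus the temperature. A correction of -3.3 kcal/mol leads from 19.4 kcal/mol in electronic energy to 16.1 kcal/mol in free energy. Four in five of 69 counted reactions of the class show a correction from -4.3 kcal/mol to -3.0 kcal/mol, median -3.6 kcal/mol; here it lies inside that range. What to try on a further reaction of the class: take off 3.6 kcal/mol, allow a margin of 0.7 kcal/mol; at least four cases in five stayed inside that. Here: 15.8 kcal/mol with the median correction, 16.1 kcal/mol by the calculation: 0.3 kcal/mol apart, inside the margin.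

How often such an estimate holds was counted on some computed cases of the class; for further cases it may hold less often.

With the geometries unchanged, a better level, ωB97M-V/def2-TZVP, gives this step an electronic barrier of 27.2 kcal/mol.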